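The bonds to make and break, named by atom label, can be read from the drawn reaction: `[CH2:9]=[S+:6][O-:2].O=C/[CH:4]=[CH:3]/c1ccco1>>O=C[C@H:4]1[CH2:9][S:6][O:2][C@@H:3]1c1ccco1`. As drawn, from left to right, this step is a 1,3-dipolar cycloaddition of a sulfine (a thiocarbonyl oxide) to an alkene. C9-C4 and O2-C3 are the two new bonds on the product side. No bond on the left comes apart completely: C9-S6 drops to a single bond, and C4-C3 drops to a single bond. The sulfine `[CH2:9]=[S+:6][O-:2]` is a chain of three atoms. C9 is a methylene end with two hydrogens, double-bonded to S6, which carries a formal positive charge, and O2 on the other side of S6 carries a formal negative charge. Its partner `O=C/[CH:4]=[CH:3]/c1ccco1` is an unsaturated aldehyde. C4 bears the formyl group and one hydrogen. C3 bears one hydrogen and a furan ring, attached through the ring carbon next to the furan oxygen. The formyl group and the furan ring are drawn trans across the double bond. The product `O=C[C@H:4]1[CH2:9][S:6][O:2][C@@H:3]1c1ccco1` is one neutral molecule built on a saturated five-membered ring, in which S6 and O2 are neighbours and C4 and C3 are drawn as stereocentres. The energies are electronic, in the gas phase; a reaction energy is the difference between the separate, relaxed molecules of the two sides; only the level of the energy changes: the geometries are those of B3LYP-D3(BJ)/def2-SVP. For this step the calculation gives a reaction energy of -26.6 kcal/mol at B3LYP/def2-SVP and of -34.7 kcal/mol at B3LYP-D3(BJ)/def2-SVP: a shift of -8.1 kcal/mol. In this class, with 512 steps counted, the median shift is -9.6 kcal/mol and eight of ten fall between -11.6 kcal/mol and -7.4 kcal/mol; this step is among those counted and lies inside that span. With a further step of this class in hand, take 9.6 kcal/mol off its reaction energy at B3LYP/def2-SVP to estimate the one at B3LYP-D3(BJ)/def2-SVP, allowing 2.2 kcal/mol (how far the span above reaches from its median); it is the shift's spread that the margin measures: how near either level comes to the true value is another matter. Worked on this step, -26.6 kcal/mol less 9.6 kcal/mol makes -36.2 kcal/mol; the value computed at B3LYP-D3(BJ)/def2-SVP is -34.7 kcal/mol, 1.5 kcal/mol away, inside the margin. A basis as small as def2-SVP describes oxidised sulfur poorly. This step's reaction energy is better taken from ωB97M-V/def2-TZVP, which on the same geometries gives -28.2 kcal/mol.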